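In `CC(=O)[N-:3][N+:9](C)=[CH2:1].COB(OC)[C:5]#[CH:6]>>COB(OC)[C:5]1=[CH:6][N:3](C(C)=O)[N:9](C)[CH2:1]1`, the bonds to be made are C1-C5 and N3-C6, and no bond has to be broken. C1-N9 drops to a single bond, and C5-C6, a triple bond in the alkyne, becomes a double bond.

The step drawn here, read from left to right, is a 1,3-dipolar cycloaddition of an azomethine imine to an alkyne.

What is the azomethine imine? It is a chain of three atoms: C1, N9 and N3. C1 is a methylene end, doubly bonded to N9. N9 carries the formal positive charge and a methyl group. N3 carries the formal negative charge and an acetyl group.

What does the alkyne bring? C5 bears a boron atom with two methoxy groups, and C6 is the terminal carbon, with one hydrogen.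

Which end meets which? C1-C5 joins the methylene end to the boron-bearing carbon, and N3-C6 joins the acetyl-bearing nitrogen to the terminal carbon.

What is new in the product? It holds a five-membered ring of C1, C5, C6, N3 and N9, and it carries no formal charge. C1 now stands as a ring methylene between N9 and C5.

One level throughout, B3LYP-D3(BJ)/def2-SVP, gas phase, geometries and harmonic frequencies included; in this class two molecules meet at the saddle point; each barrier is taken from the separated molecules.

To the electronic barrier is added the change in zero-point energy, the energy that a molecule's vibrations keep even at absolute zero.

For this step the calculation gives 4.0 kcal/mol in electronic energy and 5.0 kcal/mol with zero-point energy: its correction is +1.0 kcal/mol.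

The median of the corrections over 392 counted steps of this class is +1.0 kcal/mol; between +0.7 kcal/mol and +1.4 kcal/mol lie four of five; the step told here lies inside that range.

Expect a further step's barrier with zero-point energy to be its electronic barrier plus 1.0 kcal/mol, with a margin of 0.4 kcal/mol, as in at least four of five counted steps of the class.

On this step the rule predicts 5.0 kcal/mol, the calculation finds 5.0 kcal/mol, 0.0 kcal/mol away, inside the margin.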